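Which bonds have to be made and broken, by their atom labels, in `CO[B:9](OC)[CH2:2][CH:1]=[CH2:3].FC[CH:5]=[O:7]>>CO[B:9](OC)[O:7][C@@H:5](CF)[CH2:3][CH:1]=[CH2:2]`?

The step drawn here, read from left to right, is an allylboration of an aldehyde.

What are the two molecules on the left? The boron compound is dimethyl allylboronate: B9 carries two methoxy groups and the allyl chain through its methylene carbon C2, and C2 is joined to C1, which is double-bonded to the methylene end C3. Its partner is fluoroacetaldehyde: C5 is the aldehyde carbon, double-bonded to O7, and it carries a hydrogen and a fluoromethyl group.

What stands on the right? One molecule, a borate ester, in which B9 carries O7 and two methoxy groups, and O7 is bonded to C5.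

Which bonds are new, and which are gone? C3-C5 forms, B9-O7 forms, and C2-B9 breaks. C1-C2 rises to a double bond, while C3-C1 and O7-C5 each drop to a single bond.

What stands at the reacting atoms in the product? C5 is a stereocentre, drawn with one configuration, and bears a hydrogen, the fluoromethyl group, O7 and C3. C3 is a methylene carbon between C5 and C1, and C2 is the methylene end of a vinyl group.

Each reaction energy is taken between the separate, relaxed molecules of the two sides; electronic energies in the gas phase are used throughout; the geometries come from B3LYP-D3(BJ)/def2-SVP and stay the same at both levels.

For this step the calculation gives a reaction energy of -49.2 kcal/mol at B3LYP-D3(BJ)/def2-SVP and of -46.7 kcal/mol at ωB97M-V/def2-TZVP, a shift of +2.5 kcal/mol.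

Within the class, over 98 counted steps, the same change of level shifts the reaction energy by +2.0 kcal/mol in the median, by +0.6 kcal/mol to +2.9 kcal/mol in eight of ten; among those counted, this step lies inside that span.

On a further step of the class, the class's rule gives its reaction energy at ωB97M-V/def2-TZVP as the one at B3LYP-D3(BJ)/def2-SVP plus 2.0 kcal/mol, usually to within 1.4 kcal/mol, that span's farthest reach from its median; that margin is on the change of level alone.

Worked on this step, -49.2 kcal/mol plus 2.0 kcal/mol makes -47.2 kcal/mol; at ωB97M-V/def2-TZVP the calculation gives -46.7 kcal/mol; 0.5 kcal/mol apart, inside the margin.

How often such an estimate holds was counted on some computed cases of the class; for further cases it may hold less often.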